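The forecaster thought at once of a shift of a carbon group from one carbon to another, with a nitrogen as the hinge between them. The structures as drawn are the reactant `[H]/N=[CH:8]/[C:4](=O)[N:9]=[C:6]=C` and the product `[H]/N=[CH:8]/[C:6](=C)[N:9]=[C:4]=O`. In the reactant C8, the imine carbon that carries a hydrogen, is bonded to C4, which bears the oxygen; C4 is bonded to N9, and N9 is bonded to C6, which bears the terminal methylene group. In the product C8 is bonded to C6. Between the two pictures C8-C4 breaks and C6-C8 forms, and the four atoms C8, C4, N9 and C6 make up the ring of the transition state.

The forecaster reasoned that C6 should accept the migrating carbon readily. It reasoned that C4 would be stabilised as it became the carbon of the cumulated group with nitrogen and oxygen. The forecaster judged the product to be the more stable side, and it expected this to bring the barrier below that of a thermoneutral shift of the same kind. Against this, the forecaster argued that a four-membered cyclic transition state would be costly, and that a carbon group would migrate less easily than a hydrogen. On the geometry, the forecaster pictured the migrating carbon between its two partners, with the breaking bond expected to be stretched and the forming bond expected to be the longer of the two. The transition state was expected to be central.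

The geometry comes first. The calculation gives, at the saddle point, lengths of 1.73 Å for C8-C4 and 1.75 Å for C6-C8 at the transition state. The two distances can be set side by side: C8-C4 at the transition state, 1.73 Å, and C6-C8, 1.75 Å, are about the same. For what follows, bond orders are Wiberg bond orders in the IAO basis and charges are IAO charges, at B3LYP-D3(BJ)/def2-SVP on the data set's geometries. The calculation gives a bond order of 0.60 for C8-C4 at the transition state and a bond order of 0.57 for C6-C8. The two bonds of the hinge nitrogen show a bond order of 1.44 for C6-N9 and a bond order of 1.23 for N9-C4. On how far each of the two carbon-carbon bonds has changed: C8-C4 has made 38% of its change in bond order, and C6-C8 has made 54% of its change in bond order. At the transition state, C8-C4 is less advanced than C6-C8. On average the two forming and breaking bonds stand at 46% of their change in bond order at the transition state. The charges at the three carbons of the ring show C8 with a charge of -0.08 e, C6 with a charge of 0.25 e and C4 with a charge of 0.48 e.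

The question of height remains. For the energies, the level is B3LYP-D3/TZVP in the gas phase and the energies are given in electronic energy, unless something else is named; a barrier is counted from the reactant as the data set optimised it on its own. The RGD1 data set gives the energies, at B3LYP-D3/TZVP; ours, on the set's geometries, are the bond orders and charges, at B3LYP-D3(BJ)/def2-SVP; the set assigned the saddle point to this reaction with a trained classifier, and it reports no path followed from it at a DFT level. The data set lists this step in the opposite direction: the side told here as the reactant is the one that it lists as the product, and the barrier told here is counted from the data set's own energies of the saddle point and of that side. For the shift of C8 the calculation gives a barrier of 64.0 kcal/mol in electronic energy at B3LYP-D3/TZVP in the gas phase (above the reactant as the data set optimised it on its own). Between the two sides the calculation gives a reaction energy of -24.7 kcal/mol in electronic energy at B3LYP-D3/TZVP in the gas phase (between the molecules of the two sides, each as the data set optimised it on its own). For the way back the calculation gives a reverse barrier in electronic energy at B3LYP-D3/TZVP in the gas phase (above the product as the data set optimised it on its own) that comes to 88.7 kcal/mol.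

The verdicts come item by item. On the barrier: the blind forecast of 32.0 kcal/mol for the barrier in electronic energy at B3LYP-D3/TZVP in the gas phase (above the reactant as the data set optimised it on its own) was 32.0 kcal/mol too low. On the breaking bond: the blind forecast of 1.90 Å for C8-C4 at the transition state was 0.17 Å too long. On the forming bond: the forecast of 2.10 Å for C6-C8 was 0.35 Å too long. On the position of the transition state: the blind forecast that the transition state would be central holds: this is a central transition state.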